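Which bonds have to be made and broken to get from the left side to the right side of `c1ccc(/[CH:1]=[CH:2]/[CH2:4][SiH3:5])nc1>>c1ccc([C@H:1]([SiH3:5])[CH:2]=[CH2:4])nc1`?

One bond forms and one breaks: Si5-C1 forms and Si5-C4 breaks. As drawn, from left to right, this step is a 1,3-silyl shift of an allylsilane.

Start with the reactant, `[SiH3:5][CH2:4]/[CH:2]=[CH:1]/c1ccccn1`. Its one ring is a six-membered pyridine ring of five carbons and one nitrogen, and that ring is drawn unchanged on both sides of the arrow. Through the carbon next to its nitrogen, the ring is joined to a chain of three carbons, which runs C1, C2, C4. C1 carries the ring and one hydrogen, and C2 carries one hydrogen. The double bond C2-C1 is drawn trans, with the ring on C1 and the methylene carbon C4 on C2 at opposite sides. C4 bears two hydrogens and the silyl group, and the silicon of that group, Si5, carries three hydrogens. Neither the ring nor the chain has any other substituent, and no atom has a formal charge.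

The bond order changes along the chain as well: C2-C1 drops to a single bond and C4-C2 rises to a double bond. Si5 is bonded to one carbon on each side of the arrow, C4 on the left and C1 on the right.

What is new in the product, `[CH2:4]=[CH:2][C@@H:1]([SiH3:5])c1ccccn1`, is a vinyl group made of C2 and C4. C1 now bears the ring, the silyl group, the vinyl group and one hydrogen. These are four different groups, and the product is drawn as one enantiomer.

On geometries from B3LYP-D3(BJ)/def2-SVP throughout: electronic energies in the gas phase, with barriers from the reactant at its lowest located minimum. This step's barrier is 47.3 kcal/mol at B3LYP/def2-SVP and 45.2 kcal/mol at B3LYP-D3(BJ)/def2-SVP: it moves by -2.1 kcal/mol. Over 135 steps of the class, computed alike, that change has a median of -1.6 kcal/mol; its middle eight tenths run from -2.6 kcal/mol to -0.4 kcal/mol: this step lies inside that span. In eight of ten or more of these steps the class's median, added to the barrier at B3LYP/def2-SVP, gave the barrier at B3LYP-D3(BJ)/def2-SVP to within 1.2 kcal/mol: on a next step of the class computed alike allow for that much. For this step the sum is 45.7 kcal/mol and the barrier at B3LYP-D3(BJ)/def2-SVP 45.2 kcal/mol: 0.5 kcal/mol apart, within the allowance; with nothing added the two barriers lie 2.1 kcal/mol apart; this step is itself among the 135 steps counted.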